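The question: how high is the barrier of the step `[CH3:1][OH:5].Cc1ccc(/[CH:7]=[N:4]/C)cc1>>[CH2:1]=[O:5].Cc1ccc([CH2:7][NH:4]C)cc1`, and what does its transition state look like?

The forecaster pictured H5 moving as a proton from O5 to N4 and H1 moving as a hydride from C1 to C7. As drawn, from left to right, this step is an uncatalysed transfer of two hydrogens from an alcohol to an imine. In the drawing, partner A is `[CH3:1][OH:5]`, which bears C1, O5, H5 and H1, and partner B is `C/[N:4]=[CH:7]/c1ccc(C)cc1`, which bears N4 and C7. H1-C1 and O5-H5 break. H1-C7 and H5-N4 form. C1-O5 rises to a double bond and C7-N4 drops to a single bond. C7 stands on an aryl ring with a methyl group para to it, and N4 carries a methyl group of its own.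

The forecaster judged the departure of H1 from C1 to be the hard part, and it reasoned that a saturated carbon with only a hydroxyl group would give limited help. The aryl ring on C7 should slightly resist the negative charge arriving there, and the methyl group on N4 should make N4 a somewhat better proton acceptor. The forecaster concluded that neither effect would rescue the step and guessed one figure for the barrier above the complex of the two partners. The forecaster assumed that the loss of hydrogens by partner A would cost roughly what their gain by partner B would return. A step balanced in that way should have its transition state near the middle of the path. The proton transfer should be the easier and more advanced motion. The forecaster guessed a length for O5-H5 on that reasoning, and it guessed another for H1-C1 with the hydride carrying the bulk of the difficulty.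

Now the calculation. The saddle point has a single imaginary frequency of 895i cm-1. The path has a single stage. Energies are given in electronic energy at ωB97M-V/def2-TZVP//B3LYP-D3(BJ)/def2-SVP in the gas phase, unless something else is named, and a barrier is counted from the complex of the two partners.

Reaching the transition state costs each partner a distortion: the electronic distortion energy of partner A at B3LYP-D3(BJ)/def2-SVP in the gas phase, 79.8 kcal/mol, is larger than that of partner B, 11.5 kcal/mol. The 79.8 kcal/mol of electronic energy to distort partner A, the 11.5 kcal/mol of electronic energy to distort partner B and the electronic interaction energy of -70.3 kcal/mol between them add up to the barrier of 21.0 kcal/mol in electronic energy above the separated molecules at B3LYP-D3(BJ)/def2-SVP in the gas phase. Counted from the complex of the two partners, the climb comes out as a barrier of 39.9 kcal/mol in electronic energy above the complex of the two partners at ωB97M-V/def2-TZVP//B3LYP-D3(BJ)/def2-SVP in the gas phase. The blind forecast of 42.0 kcal/mol for the barrier in electronic energy above the complex of the two partners at ωB97M-V/def2-TZVP//B3LYP-D3(BJ)/def2-SVP in the gas phase came out 2.1 kcal/mol too high. The step as a whole carries a 6.0 kcal/mol reaction energy in electronic energy between the minima at the two ends of the path at ωB97M-V/def2-TZVP//B3LYP-D3(BJ)/def2-SVP in the gas phase. At this level and between these minima, the step is more uphill than the rough balance that the forecaster assumed.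

The geometry comes next, beginning with the two bonds that break. C1 starts with H1-C1 at 1.11 Å at the reactant end of the path. The transition state then has H1-C1 at 1.30 Å at the transition state. The forecast of 1.38 Å for H1-C1 came out 0.08 Å too long, which counts as a hit. On the oxygen side, the path opens with O5-H5 at 0.98 Å at the reactant end of the path. The saddle point then shows O5-H5 at 1.48 Å at the transition state. The forecast of 1.20 Å for O5-H5 came out 0.28 Å too short.

The carbon that receives H1 has H1-C7 at 1.52 Å, and the path ends with H1-C7 at 1.11 Å at the product end of the path. At nitrogen the transition state has H5-N4 at 1.09 Å at the transition state, and the path ends with H5-N4 at 1.02 Å at the product end of the path.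

How far have the bonds come at the saddle point? Bond orders are Wiberg bond orders in the IAO basis and charges are IAO charges, at B3LYP-D3(BJ)/def2-SVP. On the breaking side, the bond order of O5-H5 at the transition state, 0.21, is smaller than that of H1-C1, 0.57. On the forming side, the bond order of H1-C7 at the transition state, 0.34, is smaller than that of H5-N4, 0.68. The two bonds between heavy atoms stand at a C1-O5 bond order of 1.36 at the transition state and a C7-N4 bond order of 1.34. Between the two molecules, partner A has taken up 0.04 e of charge at the transition state, and partner B has given up 0.04 e of charge at the transition state.

Progress can be read bond by bond. At H5, O5-H5 has made 76% of its change in bond order at the transition state, and H5-N4 has made 74% of its change in bond order. At H1, H1-C1 has made 40% of its change in bond order, and H1-C7 has made 36% of its change in bond order. As for the sequence, along the path O5-H5 changes before H1-C1. The step has a synchronicity of 0.78 at the transition state. Over the whole set, the four forming and breaking bonds have made 57% of their change in bond order on average at the transition state. The blind forecast that the transition state would be central holds: the transition state is central.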